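`Cc1ccc([C:5]2=[CH:4][CH:8]=[CH:7][C@H:9]2[SiH3:2])cc1>>Cc1ccc([C@:5]2([SiH3:2])[CH:4]=[CH:8][CH:7]=[CH:9]2)cc1`

`F[C:5]1=[CH:4][CH:8]=[CH:7][C@H:9]1[SiH3:2]>>F[C@:5]1([SiH3:2])[CH:4]=[CH:8][CH:7]=[CH:9]1`

Read from left to right, both reactions drawn here are of one class: each is a [1,5]-sigmatropic shift of a silyl group around a cyclopentadiene ring.

The single change between the two structures lies at C5: in the 4-methylphenyl member this atom carries a 4-methylphenyl group, attached through the ring carbon para to the methyl group, and in the fluoro member it carries a fluorine atom. Each reactant is a cyclopentadiene, a five-membered carbon ring with two double bonds and one saturated ring carbon. That saturated carbon, C9, bears a silyl group and a hydrogen and is bonded to C5 and C7. The ring double bonds of each reactant are C5-C4 and C8-C7. In the same step, the new bond Si2-C5 forms and Si2-C9 breaks, so the silyl group ends on the neighbouring ring atom. C5-C4 and C8-C7 each drop to a single bond, while C4-C8 and C9-C7 each rise to a double bond. The varied group therefore sits directly on C5, an atom that gains a bond, and C5 is next to C9, the atom that loses one. In each product, C5 is the saturated ring carbon and bears both the silyl group and the varied group, and C9 bears a hydrogen within a new cyclopentadiene ring.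

Each structure is optimised at B3LYP-D3(BJ)/def2-SVP, and the harmonic frequencies are computed on it at the same level; which barrier is the lower is said only for gaps over 1.0 kcal/mol; both members' barriers are counted from the reactant at its lowest located minimum; the level and the medium stay the same throughout: B3LYP-D3(BJ)/def2-SVP, in the gas phase; the free energies are for 298.15 K, each molecule taken as an ideal gas at 1 atm.

In electronic energy, the 4-methylphenyl member has a barrier of 17.0 kcal/mol and the fluoro member one of 19.8 kcal/mol: the 4-methylphenyl member has the lower one, by 2.8 kcal/mol.

The barriers in free energy are 17.5 kcal/mol for the 4-methylphenyl member and 20.1 kcal/mol for the fluoro member, a gap of 2.6 kcal/mol with the 4-methylphenyl member as the lower.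

The 4-methylphenyl member's barrier moves by +0.5 kcal/mol from electronic energy to free energy, the fluoro member's by +0.3 kcal/mol; the gap, the fluoro member's barrier less the 4-methylphenyl member's, goes from +2.8 kcal/mol to +2.6 kcal/mol: a move of 0.2 kcal/mol.

Among 132 counted pairs that 107 reactions of the class form, 0.5 kcal/mol is the median size of a barrier's move and 0.3 kcal/mol that of a gap's; eight of ten gaps move by 0.6 kcal/mol or less; counted over the 98 pairs whose gap is called in electronic energy: the same order in free energy in 93, the other order in none, too close to call in 5; the count holds this pair too.

Turning to a further pair of the class, carry the gap over from electronic energy to free energy unchanged and allow 0.6 kcal/mol, which covers eight cases of ten; a barrier by itself moves by 0.5 kcal/mol in the median, more than a gap (0.3 kcal/mol) but less than twice as far; the 0.6 kcal/mol comes from the spread of the gaps' moves and holds nothing of the error of the harmonic treatment.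

This pair's gap moves by 0.2 kcal/mol, within the 0.6 kcal/mol that eight of ten keep; the pair's order holds: the 4-methylphenyl member has the lower barrier in electronic energy and in free energy.

How often such an estimate holds was counted on some computed cases of the class; for further cases it may hold less often.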